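Reacting atoms and what sits on them, in `CC(=O)[CH:3]=[N+:5]=[N-:4].COC[CH:9]=[S:7]>>COC[C@@H:9]1[N:4]=[N:5][C@@H:3](C(C)=O)[S:7]1`: C3 carries one hydrogen and an acetyl group, C9 carries one hydrogen and a methoxymethyl group, and the ether oxygen stands one carbon away from C9. As drawn, from left to right, this step is a 1,3-dipolar cycloaddition of a diazo compound to a thiocarbonyl group. In `CC(=O)[CH:3]=[N+:5]=[N-:4]`, C3 is double-bonded to N5, which is double-bonded to the terminal N4; as drawn, N5 has the formal plus charge and N4 the formal minus charge. In `COC[CH:9]=[S:7]`, S7 is double-bonded to C9 and has no other neighbour. Two bonds form: C3-S7 and N4-C9. C3-N5 drops to a single bond. S7-C9 drops to a single bond. New in `COC[C@@H:9]1[N:4]=[N:5][C@@H:3](C(C)=O)[S:7]1` is a five-membered ring of two carbons, two nitrogens and one sulfur, with no formal charge on N4 or N5. C3 now bears S7 and N5 through single bonds, C9 bears S7 and N4 through single bonds, and both carbons are stereocentres as drawn. On geometries from B3LYP-D3(BJ)/def2-SVP throughout: electronic energies in the gas phase, with barriers from the separated molecules. This step's barrier reads 3.0 kcal/mol at B3LYP-D3(BJ)/def2-SVP and 7.5 kcal/mol at ωB97M-V/def2-TZVP, a move by +4.5 kcal/mol. The 41 steps of its class computed alike show +4.2 kcal/mol in the median for that change, eight of ten between +3.2 kcal/mol and +5.0 kcal/mol: this step lies inside that span. For a next step of this class computed alike, add the class's median to its barrier at B3LYP-D3(BJ)/def2-SVP and allow 1.0 kcal/mol either way for the barrier at ωB97M-V/def2-TZVP: in the class itself that held for eight of ten or more of the steps. This step itself: 3.0 kcal/mol at B3LYP-D3(BJ)/def2-SVP against 7.5 kcal/mol at ωB97M-V/def2-TZVP, 4.5 kcal/mol apart; with the median added 7.2 kcal/mol, 0.3 kcal/mol apart: within the allowance. This step does not belong to the 41 steps counted.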